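Which bonds change in the step `CC(C)(C)c1cc[n:8]cc1.[CH2:6]1[O:2][O:5]1>>CC(C)(C)c1cc[n+:8]([O-:2])cc1.[CH2:6]=[O:5]`, and how high is its barrier? As drawn, from left to right, this step is an oxidation of a pyridine at nitrogen to its N-oxide by a dioxirane. The bond to be made is N8-O2, and the bonds to be broken are O2-O5 and O2-C6. The pyridine, `CC(C)(C)c1cc[n:8]cc1`, is a six-membered ring of five carbons and the nitrogen N8, with a tert-butyl group on the ring carbon opposite N8. N8 is bonded to its two ring carbon neighbours and to nothing else, and it carries no hydrogen and no formal charge. The dioxirane, `[CH2:6]1[O:2][O:5]1`, is a three-membered ring of one carbon and two oxygens. Its carbon, C6, is a methylene end bonded to O2 and O5, and O2 and O5 are bonded to each other. Each oxygen has two single bonds and no formal charge. Both ring bonds of O2 are lost, and N8 becomes its one partner. In the product `CC(C)(C)c1cc[n+:8]([O-:2])cc1`, the new N8-O2 bond is a single bond, N8 bears a formal positive charge and O2 bears a formal negative charge. The second product, `[CH2:6]=[O:5]`, is formaldehyde, in which O5-C6 rises to a double bond. Harmonic frequencies, geometries and energies all come from B3LYP-D3(BJ)/def2-SVP; ideal gases, 1 atm each, 298.15 K; both barriers are heights above the separated molecules; throughout this class two molecules meet at the saddle point. Three terms lead from the electronic barrier to the free energy of activation: zero-point energy, thermal enthalpy, and minus the temperature times the entropy, each as a change. This step has an electronic barrier of 9.0 kcal/mol; in free energy it stands at 19.3 kcal/mol: a correction of +10.3 kcal/mol. +10.4 kcal/mol is the entropy term by itself: where two molecules moved and turned freely, one unit does so at the saddle point, and the rest has become vibration. The class is counted over 33 steps: their median correction is +11.9 kcal/mol, and four in five of them fall between +9.9 kcal/mol and +12.5 kcal/mol; the step told here lies inside that range. Add 11.9 kcal/mol to a further step's electronic barrier to estimate its barrier in free energy; of the class's counted steps at least four in five lay within the margin, 2.0 kcal/mol. Tried on this step: 9.0 kcal/mol and 11.9 kcal/mol add up to 20.9 kcal/mol; the calculation gives 19.3 kcal/mol: 1.6 kcal/mol off, inside the margin.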